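`C[N+:7](C)([CH2:5][CH:2]=[CH2:9])[CH-:4][c:8]1ncco1`

A: On the left, N7 carries the positive charge, two methyl groups and an allyl chain attached through C5. Its remaining neighbour is C4, which carries the negative charge, one hydrogen and the oxazole ring, joined through C8. In the chain, C2 is the middle carbon, and C9 is the methylene end of the double bond.

B: Show me both sides.

A: As drawn, the step is `C[N+:7](C)([CH2:5][CH:2]=[CH2:9])[CH-:4][c:8]1ncco1>>C[N:7](C)[C@H:4]([CH2:9][CH:2]=[CH2:5])[c:8]1ncco1`.

B: Which bonds change in the drawing?

A: C9-C4 forms and C5-N7 breaks. C2-C5 rises to a double bond, and C9-C2 drops to a single bond. Walk from C4 through N7, C5 and C2 to C9: the new bond joins the two ends of that chain of atoms. The allyl chain stays whole and moves from N7 to C4, attached now by its other end. N7 ends up uncharged, still holding its two methyl groups and C4.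

As drawn, from left to right, this step is a [2,3]-sigmatropic rearrangement of an allylic sulfonium or ammonium ylide.

B: What are the conventions for the numbers we follow?

A: The level is B3LYP-D3(BJ)/def2-SVP in the gas phase, the energies are given in electronic energy and a barrier is counted from the minimum at the reactant end of the path, unless something else is named. The bond orders are of Wiberg's kind, in the IAO basis.

B: Then, where does the transition state lie on the path?

A: 12% of the stretch of the path in which the bonds change lies before the transition state. The atoms to watch are C9, C4, C5 and N7: once 12% of the stretch of the path in which the bonds change lies behind, the electronic energy at B3LYP-D3(BJ)/def2-SVP in the gas phase has come to 2.3 kcal/mol above the minimum at the reactant end of the path; C9-C4 measures 3.12 Å (bond order 0.07), C5-N7 measures 1.82 Å (0.61).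

B: How high is the barrier?

A: The climb comes out as a barrier that comes to 2.3 kcal/mol in electronic energy above the minimum at the reactant end of the path at B3LYP-D3(BJ)/def2-SVP in the gas phase. Beside it stands a barrier that comes to 7.7 kcal/mol in electronic energy above the minimum at the reactant end of the path at ωB97M-V/def2-TZVP//B3LYP-D3(BJ)/def2-SVP in the gas phase.

B: At the transition state, which of C5-N7 and C9-C4 has come further?

A: At the transition state, C5-N7 is further along than C9-C4.

B: And how far have the two moved in bond order at that point?

A: The two forming and breaking bonds have made 18% of their change in bond order at the transition state, on average: by that measure (under 40% early, over 60% late) it is early; where it lies on the way, in per cent of the stretch, is another measure.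

B: Do the two bonds change together or one after the other along the whole path?

A: Along the path C9-C4 lags behind C5-N7. Along the path the bonds change in one stage.

B: Where does each of them reach the midpoint of its change?

A: C5-N7 is half changed at 21% of the stretch of the path in which the bonds change, and C9-C4 is half changed at 71% of that stretch.

B: Take me to the far side of the stretch. What do C9-C4 and C5-N7 look like there?

A: Look again at C4 and N7, the two atoms that trade the allyl chain: once 74% of the stretch of the path in which the bonds change lies behind, the electronic energy at B3LYP-D3(BJ)/def2-SVP in the gas phase has come to 14.9 kcal/mol below the minimum at the reactant end of the path; C9-C4 measures 2.15 Å (bond order 0.53), C5-N7 measures 2.66 Å (0.08). The point at 74% of that stretch is not the path's end: its energy stands 30.7 kcal/mol above the minimum at the product end of the path. The step as a whole has a reaction energy of -45.6 kcal/mol in electronic energy between the minima at the two ends of the path at B3LYP-D3(BJ)/def2-SVP in the gas phase.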